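In `c1ccc([C:1]2=[CH:7][CH:5]=[CH:9]C2)cc1.CC(=O)[C:6]#[CH:4]>>CC(=O)[C:6]1=[CH:4][C@H:9]2C[C@:1]1(c1ccccc1)[CH:7]=[CH:5]2`, the bonds to be made are C9-C4 and C1-C6, and every pair of atoms bonded in the reactants is still bonded in the product, some of them at a changed bond order. As drawn, from left to right, this step is a Diels-Alder reaction with an alkyne as the dienophile. Turning an acyl group about its bond to the alkyne carbon can give more than one saddle point, and only one of them is given here, so its barrier is not shown to be the lowest; in a check of twelve reactions of ester and ketone alkynes (b3lyp-d3bj with def2-svp, three starts each, one group turned) two or three were found, the next about as high as the lowest on ten.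

What are the two molecules? `[CH:5]1=[CH:9]C[C:1](c2ccccc2)=[CH:7]1` is a cyclopentadiene: a five-membered ring of C1, C7, C5, C9 and one methylene carbon, with the double bonds C7-C1 and C9-C5 joined by the single bond C5-C7. The other molecule, `[CH:4]#[C:6]C(C)=O`, is a terminal alkyne with the triple bond C4-C6.

What sits at the atoms that react? C1 bears a phenyl group and the methylene carbon; C9 bears one hydrogen and the same methylene carbon. C6 bears an acetyl group, and C4 bears one hydrogen. The new bond C1-C6 joins the carbon with the phenyl group to the carbon with the acetyl group, and the new bond C9-C4 joins the two carbons that bear one hydrogen each.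

What becomes of the multiple bonds? C5-C7 rises to a double bond. C7-C1 drops to a single bond, and C9-C5 drops to a single bond. C4-C6 is a double bond in the product.

What is new in the product? `CC(=O)[C:6]1=[CH:4][C@@H:9]2[CH:5]=[CH:7][C@@:1]1(c1ccccc1)C2` has a six-membered ring of C1, C6, C4, C9, C5 and C7, bridged across C1 and C9 by the methylene carbon. C1 is now bonded to four carbons, and C9 to three carbons and one hydrogen.

The geometries come from B3LYP-D3(BJ)/def2-SVP; the barriers, electronic energies in the gas phase, count from the separated molecules. At B3LYP/def2-SVP this step's barrier is 16.0 kcal/mol, at B3LYP-D3(BJ)/def2-SVP 4.6 kcal/mol: a move by -11.4 kcal/mol. In its class the 377 steps computed alike have a median move of -9.7 kcal/mol; the middle eight tenths reach from -11.3 kcal/mol to -8.0 kcal/mol: this step lies under the lower end of that span. The B3LYP-D3(BJ)/def2-SVP barrier of a next step computed alike is estimated from its B3LYP/def2-SVP barrier by adding the class's median, and 1.7 kcal/mol is the allowance: of the steps counted, eight of ten or more bear that out. If nothing is added, this step's barrier at B3LYP/def2-SVP is 11.4 kcal/mol off the one at B3LYP-D3(BJ)/def2-SVP; counting the median in, the sum is 6.3 kcal/mol, the distance 1.7 kcal/mol: within the allowance; the allowance is the greater distance from the median to an end of the span, so a step past the end nearer the median may still lie within it. The 377 steps counted include this step. This step's barrier is better taken from ωB97M-V/def2-TZVP, which on the same geometries gives 13.2 kcal/mol.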